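I start from the drawing: `COC(=O)C[N+:3](=[CH2:2])[O-:9].O=[N+]([O-])[CH:4]=[CH2:1]>>COC(=O)C[N:3]1[CH2:2][C@H:4]([N+](=O)[O-])[CH2:1][O:9]1`. The forecaster reasoned that the nitro group on C4 made the alkene strongly electron-poor. It reasoned that the filled orbital of the dipole would meet the empty orbital of the alkene. It expected that empty orbital to sit mainly on C1, the end with no substituent. Then O9-C1 should be distinctly short at the saddle point, and C2-C4 should stay long. The forecaster judged the two molecules well matched. It expected that match to shape the barrier, and it expected the saddle point to come early on the path. The forecaster guessed one figure for the barrier and one length for each of the two bonds.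

Now I read the drawing for myself. The step drawn here, read from left to right, is a 1,3-dipolar cycloaddition of a nitrone to an alkene. Partner A is `[CH2:2]=[N+:3]([O-:9])CC(=O)OC`, which bears C2, N3 and O9, and partner B is `[CH2:1]=[CH:4][N+](=O)[O-]`, which bears C1 and C4. N3 carries O9, doubly bonded C2 and a methylene arm that ends in the methyl ester. As drawn, N3 has the positive charge and O9 the negative one. C4 bears the nitro group. C1 is a bare methylene end. Two bonds form: C2-C4 and O9-C1. C2-N3 drops to a single bond. C4-C1 drops to a single bond. The product, `COC(=O)C[N:3]1[CH2:2][C@H:4]([N+](=O)[O-])[CH2:1][O:9]1`, has a five-membered ring of N3, C2, C4, C1 and O9. That settles the bookkeeping. I move on to the path.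

The path runs in one stage. I take the carbon-carbon contact at the saddle point. The optimised structure has C2-C4 at 2.30 Å at the transition state. The forecast of 2.48 Å for C2-C4 proved 0.18 Å too long. Next comes the contact to oxygen. Here the same structure has O9-C1 at 1.95 Å. The forecast of 2.02 Å for O9-C1 proved 0.07 Å too long, which counts as a hit. For scale, I set beside these two C2-C4 at 1.55 Å at the product end of the path and O9-C1 at 1.44 Å.

Lengths alone leave me short of a position on the path, so I turn to electrons. Charges are IAO charges and bond orders are Wiberg bond orders in the IAO basis, at B3LYP-D3(BJ)/def2-SVP. Among the bonds of the starting molecules I find C2-N3 with a bond order of 1.44 at the transition state, C4-C1 with a bond order of 1.44 and N3-O9 with a bond order of 1.17. Now the new bonds. The bond order of C2-C4 at the transition state, 0.31, is smaller than that of O9-C1, 0.44. How far have they come? C2-C4 stands at 31% of its change in bond order at the transition state, and O9-C1 stands at 43% of its change in bond order. On average the two forming bonds stand at 37% of their change in bond order. The blind forecast that the transition state would be early holds: the saddle point is early.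

How much charge crosses between the molecules? Partner A has given up 0.13 e of charge at the transition state, and partner B has taken up 0.13 e of charge at the transition state. I look at the frontier orbitals next. The gap from the HOMO of partner A to the LUMO of partner B at B3LYP-D3(BJ)/def2-SVP, 3.4 eV, is smaller than the gap from the HOMO of partner B to the LUMO of partner A at B3LYP-D3(BJ)/def2-SVP, 7.5 eV.

That leaves the energies. What follows is electronic energy at ωB97M-V/def2-TZVP on geometries from B3LYP-D3(BJ)/def2-SVP in the gas phase, with each barrier counted from the separated molecules, wherever nothing else is named. What does it cost to reshape each partner for the saddle point? The electronic distortion energy of partner A at B3LYP-D3(BJ)/def2-SVP in the gas phase, 11.7 kcal/mol, is larger than that of partner B, 9.4 kcal/mol. Against that cost stands an electronic interaction energy of -21.6 kcal/mol between the two distorted partners at the transition state at B3LYP-D3(BJ)/def2-SVP in the gas phase. I note the overall balance of the step as well, with a reaction energy of -37.2 kcal/mol at ωB97M-V/def2-TZVP//B3LYP-D3(BJ)/def2-SVP in the gas phase, in electronic energy, between the separate, relaxed molecules of the two sides. One question remains: how high is the climb? The calculation arrives at a barrier of 4.9 kcal/mol at ωB97M-V/def2-TZVP//B3LYP-D3(BJ)/def2-SVP in the gas phase, in electronic energy, above the separated molecules. The blind forecast of 9.0 kcal/mol for the barrier in electronic energy above the separated molecules at ωB97M-V/def2-TZVP//B3LYP-D3(BJ)/def2-SVP in the gas phase proved 4.1 kcal/mol too high. The transition state computed for this step is the exo one; the endo one lies lower in energy.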